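`C/[N:3]=[N+:8](\C)[N-:7]C(=O)C(F)(F)F.Cl[C:4]#[CH:2]>>C[N:3]1[N:8](C)[N:7](C(=O)C(F)(F)F)[C:4](Cl)=[CH:2]1`

`C/[N:3]=[N+:8](\C)[N-:7]c1ccc(F)cc1.Cl[C:4]#[CH:2]>>C[N:3]1[N:8](C)[N:7](c2ccc(F)cc2)[C:4](Cl)=[CH:2]1`

The two reactions drawn here belong to one class: read from left to right, each is a 1,3-dipolar cycloaddition of an azimine to an alkyne.

The single change between the two structures is the group on N7: the trifluoroacetyl member carries a trifluoroacetyl group there, and the 4-fluorophenyl member carries a 4-fluorophenyl group. In the trifluoroacetyl member the carbonyl carbon of that group is bonded to N7 and bears a trifluoromethyl group. In the 4-fluorophenyl member a carbon of a benzene ring is bonded to N7, and the fluorine stands para to that carbon. Everything else in the two drawings is identical. Each azimine is an open chain of three nitrogen atoms, N3, N8 and N7. N3 bears a methyl group and is drawn with a double bond to N8; N8 bears a methyl group and the formal positive charge; N7 bears the formal negative charge. The alkyne is chloroacetylene, with chlorine on C4 and hydrogen on C2. In both reactions two bonds form, N3-C2 and N7-C4, and no bond breaks. N3-N8 drops to a single bond, and the C2-C4 triple bond becomes a double bond. The changed group sits directly on N7, an atom that gains a bond. Each product is a neutral five-membered ring of N3, N8, N7, C4 and C2, with methyl groups on N3 and N8, the varied group on N7, chlorine on C4 and hydrogen on C2.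

The two barriers have the same kind of zero: the separated molecules; no structure is optimised anew in the solvent model: the geometries are the gas-phase ones; electronic energy and the level B3LYP-D3(BJ)/def2-SVP apply to every barrier here; which barrier is the lower is said only for gaps over 1.0 kcal/mol.

In the gas phase the barrier is 8.3 kcal/mol for the trifluoroacetyl member and 11.9 kcal/mol for the 4-fluorophenyl member: the trifluoroacetyl member has the lower barrier, by 3.6 kcal/mol.

For the trifluoroacetyl member the barrier in a conductor-like polarizable continuum model of acetonitrile is 12.1 kcal/mol, for the 4-fluorophenyl member it is 13.6 kcal/mol: the two lie 1.5 kcal/mol apart, and the trifluoroacetyl member has the lower barrier.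

From the gas phase to the conductor-like model of acetonitrile the trifluoroacetyl member's barrier moves by +3.8 kcal/mol and the 4-fluorophenyl member's by +1.7 kcal/mol; the gap, the 4-fluorophenyl member's barrier less the trifluoroacetyl member's, goes from +3.6 kcal/mol to +1.5 kcal/mol: a move of 2.1 kcal/mol.

Across 354 counted pairs of 297 reactions in this class, by size, the median move is 3.7 kcal/mol for a barrier and 1.1 kcal/mol for a gap, and eight gaps of ten move by 2.1 kcal/mol or less; of the 213 pairs with a called gap in the gas phase the order is the same in the conductor-like model of acetonitrile for 173, the other way round for 2 and too close to call for 38; the class's count takes in this pair too.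

Should a further pair of this class come up, carry the gap over from the gas phase to the conductor-like model of acetonitrile unchanged and allow 2.1 kcal/mol, which covers eight cases of ten; the barriers themselves move at least twice as far: 3.7 kcal/mol in the median against 1.1 kcal/mol; what is counted is what the change of medium does to a pair's gap, not the error of the continuum model.

The gap of this pair moves by 2.1 kcal/mol, which lies within the 2.1 kcal/mol that covers eight cases of ten; the trifluoroacetyl member has the lower barrier in the gas phase and in the conductor-like model of acetonitrile alike: the order holds.

How often such an estimate holds was counted on some computed cases of the class; for further cases it may hold less often.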